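Note to self, groups first. The diazo compound `COC(=O)[C:1](C#N)=[N+:2]=[N-:6]` carries an ester group and a cyano group on its diazo carbon, C1, and the alkyne `[CH:3]#[C:8]Br` has a bromine on C8 and a hydrogen on C3. With labels on the reacting atoms, the reaction as drawn is `COC(=O)[C:1](C#N)=[N+:2]=[N-:6].Br[C:8]#[CH:3]>>COC(=O)[C@@:1]1(C#N)[N:2]=[N:6][C:8](Br)=[CH:3]1`. The step drawn here, read from left to right, is a 1,3-dipolar cycloaddition of a diazo compound to an alkyne.

In the diazo compound, C1 is double-bonded to N2, N2 is drawn with a plus charge and the terminal N6 with a minus charge. In the alkyne, C3 and C8 share the triple bond. The product side is one molecule, `COC(=O)[C@:1]1(C#N)[CH:3]=[C:8](Br)[N:6]=[N:2]1`, with a ring of five atoms: the chain C1, N2, N6 supplies three of them, and C3 and C8 supply the other two. Two bonds are new on this side. C1-C3 forms between the diazo carbon and the alkyne carbon that bears the hydrogen. N6-C8 forms between the terminal nitrogen and the alkyne carbon that bears the bromine. Nothing drawn on the left is gone outright as a connection between two atoms. C1-N2 drops to a single bond, and C3-C8 drops to a double bond. The formal charges on N2 and N6 are absent from the product. C1 is now a ring carbon with four different substituents, and the drawing gives it one definite configuration.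

Throughout this class two molecules become one; a single level serves throughout, B3LYP-D3(BJ)/def2-SVP in the gas phase, for geometries and harmonic frequencies too; the two reaction energies told here are taken between the separate, relaxed molecules of the two sides, as the product side's energy less the reactant side's. The correction of this step is +3.3 kcal/mol: its reaction energy is -41.6 kcal/mol in electronic energy and -38.3 kcal/mol with zero-point energy. The correction is a change in zero-point energy, the energy that every vibration keeps even at absolute zero: two molecules end as one, so free motion has turned into further vibrations, and the product side holds more zero-point energy. Leaving the class aside and counting all 22,029 computed steps in which two molecules become one, none larger than 28 non-hydrogen atoms, the corrections have their median at +4.5 kcal/mol; +3.4 kcal/mol to +5.6 kcal/mol holds four in five; a step of an unknown class can go by this: add 4.5 kcal/mol to its electronic reaction energy, give or take 1.1 kcal/mol. That count is mostly of cycloadditions, though, and a whole class of any kind can lie outside its margin. In this one class 479 steps are counted: median correction +4.5 kcal/mol, four fifths of them between +3.7 kcal/mol and +5.4 kcal/mol; this step lies under that range. To estimate the reaction energy with zero-point energy of a further step of this class, add 4.5 kcal/mol to its electronic reaction energy and allow 0.9 kcal/mol (how far that range reaches from its median); it is the correction's spread that the margin measures: how accurate the reaction energy is at this level is another matter. This step by the coarser rule: -37.1 kcal/mol, against -38.3 kcal/mol from the calculation, a gap of 1.2 kcal/mol, outside that rule's margin of 1.1 kcal/mol. The class's rule yields -41.6 kcal/mol plus 4.5 kcal/mol, that is -37.1 kcal/mol, and leaves 1.2 kcal/mol to the computed -38.3 kcal/mol: outside the class's margin of 0.9 kcal/mol; on this step neither rule is the closer.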